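What does this step cost? I write it out: `c1(c(N(C(=O)c2oc(Cn3nc(C)cc3C)cc2)C[CH:1]=[CH2:5])[c:3]nn1CC)C(N)=O>>O=C(c1oc(Cn2c(cc(C)n2)C)cc1)N1C[CH:1][CH2:5][c:3]2nn(c(C(N)=O)c21)CC`.

I read the left side. There is a five-membered ring with two adjacent nitrogens, and one of them bears an ethyl group. C3 is a ring carbon with no hydrogen and no substituent. It is the radical centre. The ring carbon next to C3 bears an amide nitrogen. That nitrogen carries an allyl group and a carbonyl group linked to a furan ring. The allyl group has a double bond between C1 and C5, and C5 is its methylene end.

I read the right side. C5 is bonded to C3, and the unpaired electron sits on C1.

In kind, the step is a six-membered ring closure by an aryl radical on an allyl group.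

I commit to the bookkeeping. One bond forms: C5-C3. No bond breaks. C5-C1 turns into a single bond.

Now the geometry. How far apart are C5 and C3 in the transition structure? And what has happened to C5-C1 there? I need a reference for the double bond. The reactant has C5-C1 measuring 1.32 Å at the reactant end of the path. The transition state shows a C5-C3 separation of 2.30 Å at the saddle point and a C5-C1 distance of 1.35 Å at the saddle. The product has C5-C3 of length 1.49 Å at the path's end and a C5-C1 distance of 1.50 Å at the end of the path.

That settles the shape for me. I turn to the energy and fix my terms: the zero is the minimum on the reactant side, in gas-phase electronic energy. Both energies and geometries were computed with OrbMol v2 (a neural network potential). How high is the climb? This step carries a barrier of 5.7 kcal/mol. And what is the balance of the step? I get a -42.3 kcal/mol reaction energy from start to end of the path. The barrier comes from a single initial conformer. The potential approximates ωB97M-V/def2-TZVPD.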